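Let us look at what sits on the reacting atoms as drawn: `[CH:2]#[N+:7][NH-:6].CCC[C:3]1=[CH:5]CCCC1>>CCC[C@:3]12CCCC[C@H:5]1[CH:2]=[N:7][NH:6]2`. The nitrile imine `[CH:2]#[N+:7][NH-:6]` offers its carbon C2 and its nitrogen N6. The ring alkene `CCC[C:3]1=[CH:5]CCCC1` offers C5, which carries a hydrogen, and C3, which carries the propyl group. We see two bonds form, C2-C5 and N6-C3, and a five-membered ring closes onto the six-membered one.

Now we change one thing: in `CCOC(=O)[C:3]1=[CH:5]CCCC1` the carbon C3 carries an ethoxycarbonyl group in place of the propyl group. The change sits directly on an atom that gains a bond, and the other alkene carbon C5 stands next to it.

The forecaster reasoned that the nitrile imine would act as a nucleophilic dipole and would seek the empty orbital of the alkene. The forecaster expected the ester to pull electron density out of the double bond and to lower its empty orbital. It reasoned that C5 would become the electron-poor site for the carbon end C2. The propyl group was thought to be a mild donor offering no such polarization. The forecaster concluded that the ethoxycarbonyl member would have the lower barrier, and it guessed how wide the gap would be.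

Energies are given in electronic energy at ωB97M-V/def2-TZVP//B3LYP-D3(BJ)/def2-SVP in the gas phase and a barrier is counted from the separated molecules, unless something else is named. On the ordering of the two members, the blind forecast that the ethoxycarbonyl member would have the lower barrier holds: the barrier in electronic energy above the separated molecules at ωB97M-V/def2-TZVP//B3LYP-D3(BJ)/def2-SVP in the gas phase for the propyl member, 11.5 kcal/mol, is higher than that for the ethoxycarbonyl member, 7.1 kcal/mol. The blind forecast of 4.0 kcal/mol for the gap by which the ethoxycarbonyl member would lie below the other, both barriers taken in electronic energy above the separated molecules at ωB97M-V/def2-TZVP//B3LYP-D3(BJ)/def2-SVP in the gas phase, came out 0.4 kcal/mol too small, which counts as a hit. Taking the change on C3 as our step from one member to the other, the barrier in electronic energy above the separated molecules at ωB97M-V/def2-TZVP//B3LYP-D3(BJ)/def2-SVP in the gas phase of the propyl member lies 4.4 kcal/mol above that of the ethoxycarbonyl member.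

Now we draw the two transition states side by side. In each, the reacting atoms form a ring of five atoms. In the ethoxycarbonyl member the calculation has the ester carbonyl s-cis: its oxygen stands on the same side of its bond to C3 as the double bond C5-C3. By bond order is meant the Wiberg bond order in the IAO basis, by charge the IAO charge, at B3LYP-D3(BJ)/def2-SVP. The transition state is early in both members.

We ask about N6-C3, the bond that reaches the changed atom, and then about C2-C5. The two members are about the same in the C2-C5 distance and the N6-C3 distance, all at the transition state.

Next we write the charges on the board, atom by atom. At the changed carbon, the charge on C3 at the transition state of the ethoxycarbonyl member, -0.05 e, is more negative than that at the transition state of the propyl member, 0.04 e. Across from it, on the nitrogen that is bonding to it, the charge on N6 at the transition state of the propyl member, -0.40 e, is more negative than that at the transition state of the ethoxycarbonyl member, -0.36 e. The other new bond has its ends at C5 and C2: the charge on C5 at the transition state of the propyl member, -0.16 e, is more negative than that at the transition state of the ethoxycarbonyl member, -0.12 e, and the charge on C2 at the transition state of the propyl member, -0.14 e, is more negative than that at the transition state of the ethoxycarbonyl member, -0.11 e.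

The propyl path ends in `CCC[C@]12CCCC[C@H]1C=NN2`, the ethoxycarbonyl path in `CCOC(=O)[C@@]12CCCC[C@@H]1C=NN2`. For these two products, the reaction energy in electronic energy between the separate, relaxed molecules of the two sides at ωB97M-V/def2-TZVP//B3LYP-D3(BJ)/def2-SVP in the gas phase for the ethoxycarbonyl member, -66.0 kcal/mol, is higher than that for the propyl member, -67.3 kcal/mol.

One more pair of barriers goes on the board. The barrier in electronic energy above the separated molecules at B3LYP-D3(BJ)/def2-SVP in the gas phase for the propyl member, 7.4 kcal/mol, is higher than that for the ethoxycarbonyl member, 3.0 kcal/mol.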